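The forecaster could see the two drawn structures, the list of bonds that change, and the name of the method and the medium. It could see no energy, no distance and no geometry of the saddle point.

What do the structures show? The reactant `C[C:8](=[O:3])/[C:4](N)=[C:2](/C)O` is an open chain in which the carbonyl carbon C8 carries O3 and is joined to C4. C4 bears the amino group and is joined to C2, which bears a methyl group and a hydroxy group. In the product `C[C:8]1=[C:4](N)[C:2](C)(O)[O:3]1` the atoms C8, C4, C2 and O3 make up a ring of four atoms. C2-O3 forms. C4-C2 drops to a single bond, C4-C8 rises to a double bond, and C8-O3 drops to a single bond. No bond of the chain is broken.

How high did the forecaster expect the climb to be? The forecaster reasoned that the cost would come from giving up the carbonyl double bond and the conjugation of the open chain while a small ring is built. It thought that the amino and hydroxy groups would stabilise the open reactant over the ring. The forecaster argued that the hydroxy group on C2 should give this carbon some cationic character as the oxygen approaches, and that this should take something off the barrier. The barrier it guessed weighed these effects against each other.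

Where did it expect the saddle point to lie? The forecaster held that a closure of this kind should run against the usual direction, so the product should lie above the reactant. It inferred that the transition state should look like the ring, lie late on the path and have a short forming bond.

What does the geometry of the calculation look like? The path has a single stage. The calculation gives C2-O3 at 2.16 Å at the transition state, and the finished ring has C2-O3 at 1.48 Å at the product end of the path.

How far have the bonds changed at that point? A word on definitions comes in here: charges are IAO charges and bond orders are Wiberg bond orders in the IAO basis, at B3LYP-D3(BJ)/def2-SVP. The calculation gives a C2-O3 bond order of 0.31 at the transition state, and C2-O3 has covered 32% of the way to its product bond order. Around the ring it finds a C4-C2 bond order of 1.07, a C4-C8 bond order of 1.43 and a C8-O3 bond order of 1.37.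

What happens to the charges on the two atoms that join? For the carbon the calculation gives a charge of 0.26 e on C2 at the reactant end of the path and a charge of 0.41 e on C2 at the transition state. For the oxygen it gives a charge of -0.42 e on O3 at the reactant end of the path and a charge of -0.54 e on O3 at the transition state.

How much energy does the step take? On the convention: what follows is electronic energy at ωB97M-V/def2-TZVP on geometries from B3LYP-D3(BJ)/def2-SVP in the gas phase wherever nothing else is named, with each barrier counted from the minimum at the reactant end of the path. The calculation gives a barrier of 41.1 kcal/mol in electronic energy above the minimum at the reactant end of the path at ωB97M-V/def2-TZVP//B3LYP-D3(BJ)/def2-SVP in the gas phase. For the whole step it gives a reaction energy of 16.9 kcal/mol in electronic energy between the minima at the two ends of the path at ωB97M-V/def2-TZVP//B3LYP-D3(BJ)/def2-SVP in the gas phase.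

What became of the guesses? On the energy, the blind forecast of 41.0 kcal/mol for the barrier in electronic energy above the minimum at the reactant end of the path at ωB97M-V/def2-TZVP//B3LYP-D3(BJ)/def2-SVP in the gas phase came out 0.1 kcal/mol too low, which counts as a hit. On the forming bond, the blind forecast of 1.95 Å for C2-O3 at the transition state came out 0.21 Å too short. On the place of the saddle point, the blind forecast that the transition state would be late does not hold: the saddle point is early.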